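The reactant `O=[CH:2][NH:9][CH2:8][CH2:3][OH:6]` is an open chain. At one end stands a formyl group, whose carbon C2 carries a carbonyl oxygen, one hydrogen and the nitrogen N9. N9 bears a hydrogen of its own and is joined to the methylene carbon C8. Next comes a second methylene carbon, C3, and on it the hydroxyl oxygen O6 with its hydrogen H6.

What has to happen to this chain? The labelled reaction is `O=[CH:2][NH:9][CH2:8][CH2:3][OH:6]>>[NH:9]=[CH2:8].O=[CH2:2].[O:6]=[CH2:3]`. One molecule becomes three. H6 leaves the hydroxyl group, so O6-H6 breaks, and C2-H6 forms at the formyl carbon. In the chain C3-C8 breaks and N9-C2 breaks. O6-C3 rises to a double bond and C8-N9 rises to a double bond. The six atoms C2, N9, C8, C3, O6 and H6 make up the ring of the transition state.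

What would one expect from the structures alone? The forecaster pictured electron pairs shifting round the ring with every change coupled to its neighbours, so it expected a path without an intermediate. The forecaster reasoned that three bonds break while one forms and that C2 should be a poor place for a hydrogen to land, so the climb should be costly. The forecaster argued that the conjugated amide bond N9-C2 would give way only once H6 had arrived at C2. It thought that C3-C8, an ordinary single bond whose cleavage would be helped by O6 releasing its hydrogen, should lengthen sooner. The forecaster held that much breaking would have to be done before the new bonds could pay back, so the transition state should sit past the midpoint.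

Two conventions are needed for the walk along the path: barriers are counted from the minimum at the reactant end of the path; unless something else is named they are given in electronic energy, in the gas phase, at B3LYP-D3(BJ)/def2-SVP; and by bond order is meant the Wiberg bond order in the IAO basis.

Where do the four bonds stand at the reactant end of the stretch? The calculation finds that at 1% of the stretch of the path in which the bonds change the electronic energy at B3LYP-D3(BJ)/def2-SVP in the gas phase is 40.6 kcal/mol above the minimum at the reactant end of the path, with C2-H6 at 1.92 Å (bond order 0.03), O6-H6 at 0.96 Å (0.82), C3-C8 at 2.06 Å (0.81), N9-C2 at 1.37 Å (1.22).

How high is the top? The calculation gives a barrier of 87.5 kcal/mol in electronic energy above the minimum at the reactant end of the path at B3LYP-D3(BJ)/def2-SVP in the gas phase, and beside it a barrier of 94.8 kcal/mol in electronic energy above the minimum at the reactant end of the path at ωB97M-V/def2-TZVP//B3LYP-D3(BJ)/def2-SVP in the gas phase. On the height, the blind forecast of 62.0 kcal/mol for the barrier in electronic energy above the minimum at the reactant end of the path at B3LYP-D3(BJ)/def2-SVP in the gas phase came out 25.5 kcal/mol too low.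

Where on the stretch does that top lie? By the calculation, the transition state lies at 38% of the stretch of the path in which the bonds change. On its position, the blind forecast that the transition state would be late does not hold: judged by how far the bond changes have come, the transition state is central.

What does the ring look like a little beyond the top? The things to look at are the place of H6 between O6 and C2 and the state of the two chain bonds. There, at 51% of the stretch of the path in which the bonds change the electronic energy at B3LYP-D3(BJ)/def2-SVP in the gas phase is 83.9 kcal/mol above the minimum at the reactant end of the path, with C2-H6 at 1.17 Å (bond order 0.73), O6-H6 at 1.71 Å (0.10), C3-C8 at 2.54 Å (0.10), N9-C2 at 1.54 Å (0.78).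

How does the hydrogen move? For its two bonds the calculation finds that along the path O6-H6 and C2-H6 change together.

And the two bonds of the chain? On the sequence, the blind forecast that C3-C8 would change before N9-C2 along the path holds: along the path N9-C2 lags behind C3-C8.

Is there any halt on the way? On the shape of the path, the forecast that the path would run in one stage holds: the path has a single stage.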